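The ring of five reacting atoms at the saddle point is the place to look in this reaction: `C=CC[N:1]=[N+:3]=[N-:5].CC(=O)c1ccc([C:8]#[CH:9])cc1>>C=CC[n:1]1[n:3][n:5][cH:9][c:8]1-c1ccc(C(C)=O)cc1`. N1, N3 and N5 are the three nitrogens of the azide chain in the left-hand molecule, and N1 carries the allyl group. C8 and C9 are the two alkyne carbons of the partner. C8 stands on the benzene ring, which also carries an acetyl group, and C9 bears the hydrogen. Two bonds form, N1-C8 and N5-C9. As drawn, from left to right, this step is a 1,3-dipolar cycloaddition of an azide to an alkyne. In the product, C8 keeps the benzene ring and N1 keeps the allyl group. The new ring runs from N1 through N3, N5, C9 and C8 and back to N1.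

The saddle point and the minima on both sides were optimised at B3LYP-D3(BJ)/def2-SVP, and every other level here is a single point on those same structures. A chemist reading these results has three questions. How high is the barrier at each level? How large is the reaction energy at each level? How far does each barrier stand from the value at the level of the geometry?

The setting, unless another is named: electronic energy, B3LYP-D3(BJ)/def2-SVP, the gas phase, with a barrier measured from the separated molecules. On that footing, the climb to the saddle point comes out as a 12.4 kcal/mol barrier in electronic energy above the separated molecules at B3LYP-D3(BJ)/def2-SVP in the gas phase. The first single point on these structures brings a 21.3 kcal/mol barrier in electronic energy above the separated molecules at B3LYP/def2-SVP//B3LYP-D3(BJ)/def2-SVP in the gas phase. The second single point has a 12.2 kcal/mol barrier in electronic energy above the separated molecules at PBE0-D3(BJ)/def2-SVP//B3LYP-D3(BJ)/def2-SVP in the gas phase. The third single point comes to a 16.5 kcal/mol barrier in electronic energy above the separated molecules at M06-2X/6-31G(d)//B3LYP-D3(BJ)/def2-SVP in the gas phase.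

Now the two ends of the step, starting with the separate molecules on each side. The level of the geometry has a reaction energy of -75.0 kcal/mol in electronic energy between the separate, relaxed molecules of the two sides at B3LYP-D3(BJ)/def2-SVP in the gas phase. The first single point brings a reaction energy of -66.6 kcal/mol in electronic energy between the separate, relaxed molecules of the two sides at B3LYP/def2-SVP//B3LYP-D3(BJ)/def2-SVP in the gas phase. The second single point comes to a reaction energy of -84.5 kcal/mol in electronic energy between the separate, relaxed molecules of the two sides at PBE0-D3(BJ)/def2-SVP//B3LYP-D3(BJ)/def2-SVP in the gas phase. The third single point has a reaction energy of -80.2 kcal/mol in electronic energy between the separate, relaxed molecules of the two sides at M06-2X/6-31G(d)//B3LYP-D3(BJ)/def2-SVP in the gas phase.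

That leaves the third question, taken through the levels in the same order as the barriers. For the dispersion term, at B3LYP-D3(BJ)/def2-SVP, in electronic energy, the D3(BJ) dispersion term lowers the barrier, counted from the separated molecules, by 8.9 kcal/mol. For the second single point, from B3LYP-D3(BJ)/def2-SVP to PBE0-D3(BJ)/def2-SVP//B3LYP-D3(BJ)/def2-SVP the barrier, counted from the separated molecules, moves by 0.2 kcal/mol: the two values count as about the same; both barriers are in electronic energy in the gas phase. For the third single point, from B3LYP-D3(BJ)/def2-SVP to M06-2X/6-31G(d)//B3LYP-D3(BJ)/def2-SVP the barrier, counted from the separated molecules, rises by 4.1 kcal/mol; both barriers are in electronic energy in the gas phase. Outside that comparison, ωB97M-V/def2-TZVP, which benchmarks usually find more accurate, gives this step a barrier of 18.4 kcal/mol and a reaction energy of -74.9 kcal/mol on the same geometries.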